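Let us put the step on the board and read the left side: `COC(=O)[CH-:9][S@@+:4](C)[CH2:2][C:1](OC)=[CH2:7]>>COC(=O)[C@@H:9]([CH2:7][C:1](OC)=[CH2:2])[S:4]C`. C9 carries the formal negative charge and an ester group, and it is bonded to S4, which carries the formal positive charge and a methyl group. S4 also holds the methylene C2. Next to C2 stands C1, which bears a methoxy group and a double bond to the methylene end C7.

Now we compare the two sides of the arrow. C7-C9 forms and C2-S4 breaks. C1-C2 rises to a double bond, and C7-C1 drops to a single bond. The methyl group stays on S4, and S4 stays on C9, which now bears a hydrogen, the ester group and the new carbon chain.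

As drawn, from left to right, this step is a [2,3]-sigmatropic rearrangement of an allylic sulfonium or ammonium ylide.

So we have one saddle point between these two ends. What do we mean when we say its barrier? How high is it, where does it stand in each kind of energy, and where does it stand when we keep the structures and change the method?

To fix our starting point, the level is ωB97M-V/def2-TZVP//B3LYP-D3(BJ)/def2-SVP in the gas phase and the energies are given in electronic energy, unless something else is named; a barrier is counted from the reactant at its lowest located minimum. For this step the calculation finds a barrier of 19.4 kcal/mol in electronic energy above the reactant at its lowest located minimum at ωB97M-V/def2-TZVP//B3LYP-D3(BJ)/def2-SVP in the gas phase.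

Let us walk through the kinds of energy. With the zero-point energy included, we write a barrier of 18.3 kcal/mol in electronic energy with zero-point energy above the reactant at its lowest located minimum at ωB97M-V/def2-TZVP//B3LYP-D3(BJ)/def2-SVP in the gas phase. Enthalpy is the next entry on the board, with a barrier of 18.1 kcal/mol in enthalpy above the reactant at its lowest located minimum at ωB97M-V/def2-TZVP//B3LYP-D3(BJ)/def2-SVP in the gas phase.

The free energy of activation is the difference in Gibbs free energy between the saddle point and the reactant, the quantity that enters the rate constant in transition state theory.

For this step we find a barrier of 19.1 kcal/mol in free energy (harmonic, 1 atm) above the reactant at its lowest located minimum at ωB97M-V/def2-TZVP//B3LYP-D3(BJ)/def2-SVP in the gas phase. The other standard state gives a barrier of 19.1 kcal/mol in free energy (harmonic, 1 M) above the reactant at its lowest located minimum at ωB97M-V/def2-TZVP//B3LYP-D3(BJ)/def2-SVP in the gas phase. Now we turn to the treatment of the low modes, which gives a barrier of 18.7 kcal/mol in free energy (low modes after Grimme, 1 atm) above the reactant at its lowest located minimum at ωB97M-V/def2-TZVP//B3LYP-D3(BJ)/def2-SVP in the gas phase. With that treatment and the other standard state, we have a barrier of 18.7 kcal/mol in free energy (low modes after Grimme, 1 M) above the reactant at its lowest located minimum at ωB97M-V/def2-TZVP//B3LYP-D3(BJ)/def2-SVP in the gas phase.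

Next we hold the structures still and change the method. Keeping the structures of the saddle point and of the minima on both sides as B3LYP-D3(BJ)/def2-SVP gave them, the barrier in electronic energy above the reactant at its lowest located minimum in the gas phase is 9.8 kcal/mol at B3LYP-D3(BJ)/def2-SVP, 15.4 kcal/mol at M06-2X/6-311+G(d,p), 15.8 kcal/mol at M06-2X/6-31G(d), 17.9 kcal/mol at M06-2X/def2-TZVP and 19.4 kcal/mol at ωB97M-V/def2-TZVP. Taking these one at a time, going from B3LYP-D3(BJ)/def2-SVP to M06-2X/6-311+G(d,p)//B3LYP-D3(BJ)/def2-SVP, in electronic energy in the gas phase, raises the barrier, counted from the reactant at its lowest located minimum, by 5.6 kcal/mol. Next on the board, going from B3LYP-D3(BJ)/def2-SVP to M06-2X/6-31G(d)//B3LYP-D3(BJ)/def2-SVP, in electronic energy in the gas phase, raises the barrier, counted from the reactant at its lowest located minimum, by 6.0 kcal/mol. And for the last of this family, going from B3LYP-D3(BJ)/def2-SVP to M06-2X/def2-TZVP//B3LYP-D3(BJ)/def2-SVP, in electronic energy in the gas phase, raises the barrier, counted from the reactant at its lowest located minimum, by 8.1 kcal/mol.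

Now to where the step leads. The step has a reaction energy of -37.0 kcal/mol in electronic energy between the minima at the two ends of the path at B3LYP-D3(BJ)/def2-SVP in the gas phase. It also has a reaction energy of -35.1 kcal/mol in electronic energy between the minima at the two ends of the path at ωB97M-V/def2-TZVP//B3LYP-D3(BJ)/def2-SVP in the gas phase.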